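Question: what does it cost the trimethylsilyl group of `C[Si:6](C)(C)[C@H:7]1[CH:5]=[CH:9][C:3](c2ncco2)=[CH:1]1` to move to the neighbouring ring carbon and give `C[Si](C)(C)[C@@H]1C=CC(c2ncco2)=C1`, and what does the transition state of that move look like?

The forecaster could see the two structures and the list of bonds that change, but it could see no energy, no length and no bond order from the calculation. The drawing alone offers a good deal. The reactant is a ring of five carbons with two double bonds. Going round it one meets C7, C5, C9, C3 and C1. C7 carries the silicon and a hydrogen, and it is bonded directly to C5 and to C1. The double bonds are drawn at C5-C9 and C3-C1, and the oxazolyl group stands on C3. In the product the silicon stands on C5: Si6-C5 forms and Si6-C7 breaks. C7-C1 rises to a double bond and C9-C3 rises to a double bond, while C5-C9 drops to a single bond and C3-C1 drops to a single bond. C3 lies two bonds from the silicon-bearing carbon in both drawings.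

The forecaster reasoned that the silicon would shift around the ring from C7 to C5 while the two double bonds would slide one position. It pictured the silicon bridging C7 and C5 at the transition state, with the ring carbons sharing one delocalised system. The forecaster argued that the oxazolyl group would stand in the same place relative to the saturated carbon on both sides. It concluded that the shift would have no driving force toward either side and that the transition state should be central. The forecaster expected the silicon to stand equally far from C5 and C7. Each distance should be stretched past a normal silicon-carbon single bond and should stay short of a broken one. On the height of the barrier, the forecaster thought the migration would be easy. It reasoned that silicon would be large and polarisable and would readily accept a bridging arrangement. It also assumed that the ring carbons would tolerate the negative charge building up on them. The forecaster expected the conjugated oxazolyl group to accept a small share of that charge and to help the shift a little.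

How far does the silicon stretch from each carbon? The computed path opens with an Si6-C7 distance of 1.94 Å at the reactant end of the path and closes with an Si6-C5 distance of 1.94 Å at the product end of the path. The saddle point has an Si6-C7 distance of 2.22 Å at the transition state. The forecast of 2.30 Å for Si6-C7 was 0.08 Å too long, which counts as a hit. At the other terminus of the shift, the optimised structure has an Si6-C5 distance of 2.22 Å. The forecast of 2.30 Å for Si6-C5 was 0.08 Å too long, which counts as a hit. Side by side, Si6-C5 at the transition state, 2.22 Å, and Si6-C7, 2.22 Å, are about the same.

What happens to the bonding at that point? For this question, bond orders are Wiberg bond orders in the IAO basis and charges are IAO charges, at B3LYP-D3(BJ)/def2-SVP. The silicon is held by Si6-C5 with a bond order of 0.37 at the transition state and Si6-C7 with a bond order of 0.37. Around the ring the saddle point shows C7-C1 with a bond order of 1.38 and C9-C3 with a bond order of 1.37. The same ring holds C5-C9 with a bond order of 1.37, beside C3-C1 with a bond order of 1.36. In terms of progress, Si6-C5 stands at 48% of its change in bond order, and Si6-C7 stands at 52% of its change in bond order. On average the two forming and breaking bonds stand at 50% of their change in bond order. Si6-C7 and Si6-C5 are about equally far along at the transition state. The blind forecast that the transition state would be central holds: the saddle point is central. The path has a single stage, and along the path Si6-C7 and Si6-C5 change together.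

How high is the climb? The energies follow one convention: barriers are counted from the reactant at its lowest located minimum; unless something else is named they are given in free energy (harmonic, 1 M), in the gas phase, at B3LYP-D3(BJ)/def2-TZVP//B3LYP-D3(BJ)/def2-SVP. Between the two sides the calculation arrives at a -0.3 kcal/mol reaction energy in free energy (harmonic, 1 M) between the separate, relaxed molecules of the two sides at B3LYP-D3(BJ)/def2-TZVP//B3LYP-D3(BJ)/def2-SVP in the gas phase. For the silicon shift itself it gives a barrier of 15.8 kcal/mol in free energy (harmonic, 1 M) above the reactant at its lowest located minimum at B3LYP-D3(BJ)/def2-TZVP//B3LYP-D3(BJ)/def2-SVP in the gas phase. The blind forecast of 14.0 kcal/mol for the barrier in free energy (harmonic, 1 M) above the reactant at its lowest located minimum at B3LYP-D3(BJ)/def2-TZVP//B3LYP-D3(BJ)/def2-SVP in the gas phase was 1.8 kcal/mol too low, which counts as a hit.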